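In `[H]/[N:8]=[C:5](O)/[CH:7]=[CH:4]/N` a hydroxyl group and the imine nitrogen N8 sit on C5, an amino group sits on C4, and C7, which stands between C4 and C5, bears one hydrogen. The partner `C=[CH2:2]` is ethylene, with C2 and its hydrogen H2 as the reacting atoms. The reaction as drawn is `[H]/[N:8]=[C:5](O)/[CH:7]=[CH:4]/N.C=[CH2:2]>>C=[CH:2][CH:4](N)/[CH:7]=[C:5](/O)[NH2:8]`. A carbon-carbon bond forms, a hydrogen-nitrogen bond forms, a carbon-hydrogen bond breaks, a carbon-carbon single bond becomes a double bond, a carbon-carbon double bond becomes a single bond and a carbon-nitrogen double bond becomes a single bond: this step and the other members of its class, steps that start from two molecules, taken from a public data set and computed anew, share this pattern of bonds. In the steps of one class the same bonds change and the same ones share an atom; the members have at most 9 non-hydrogen atoms. The first molecule has two double bonds, C5-N8 and C4-C7, linked through the single bond C5-C7, with C4 and N8 at the two ends of this chain. C4-C2 forms at the carbon end of the chain. H2 passes from C2 to the nitrogen end, so C2-H2 breaks and N8-H2 forms. C5-N8 drops to a single bond, C4-C7 drops to a single bond, and C5-C7 rises to a double bond. At the saddle point the reacting atoms C2, C4, C7, C5, N8 and H2 form a ring of six atoms. In the product `C=[CH:2][CH:4](N)/[CH:7]=[C:5](\[NH2:8])O`, C4 bears a vinyl group through the new bond to C2, along with its amino group and one hydrogen; N8 is now a second amino group, with two hydrogens, on C5, which also bears the hydroxyl group and the new double bond to C7. Geometries from B3LYP-D3(BJ)/def2-SVP; on them electronic energies in the gas phase, barriers from the separated molecules. Between B3LYP/def2-SVP and B3LYP-D3(BJ)/def2-SVP this step's barrier moves by -5.9 kcal/mol: from 41.4 kcal/mol to 35.5 kcal/mol. Of its class 51 steps are computed alike: for them that move has a median of -6.1 kcal/mol, and eight of ten lie between -7.5 kcal/mol and -5.0 kcal/mol: this step lies inside that span. The barrier at B3LYP-D3(BJ)/def2-SVP of a next step computed alike is estimated by its barrier at B3LYP/def2-SVP with the class's median added, give or take 1.4 kcal/mol: it held in eight of ten or more of these steps. With nothing added this step's barrier at B3LYP/def2-SVP lies 5.9 kcal/mol from the one at B3LYP-D3(BJ)/def2-SVP; the class's median brings it to 35.3 kcal/mol, which is 0.2 kcal/mol off: within the allowance. The 51 steps counted include this step.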